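`CC(C)(C)[C@H]1C[C@H:3]2[N:6]=[N:1][C@@H:5]1[CH:4]=[N:8]2`

A tert-butyl group stands on the ring carbon bonded to C5 in the bicyclic reactant `CC(C)(C)[C@H]1C[C@H:3]2[N:6]=[N:1][C@@H:5]1[CH:4]=[N:8]2`, and a methylene group stands on C3. These two neighbours are bonded to each other. C3 and C5 are the bridgeheads, and each carries one hydrogen. Besides its hydrogen and the carbon bearing the tert-butyl group, C5 is bonded to N1 and C4. Besides its hydrogen and the methylene carbon, C3 is bonded to N6 and N8. C4 carries one hydrogen, and the three nitrogen atoms N1, N6 and N8 carry none.

What links the two bridgeheads? Three bridges of two atoms each do. One is the pair N6 and N1, joined by a double bond. One is the pair C4 and N8, also joined by a double bond. The third is the saturated pair of the methylene carbon and the carbon bearing the tert-butyl group. Any two of these bridges, with C3 and C5, make a six-membered ring.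

What does the step do to this cage? The reaction as drawn is `CC(C)(C)[C@H]1C[C@H:3]2[N:6]=[N:1][C@@H:5]1[CH:4]=[N:8]2>>CC(C)(C)[C@H]1C[CH:3]=[N:8][CH:4]=[CH:5]1.[N:1]#[N:6]`.

The step drawn here, read from left to right, is a retro-Diels-Alder loss of dinitrogen from the bicyclic adduct of an azine and an alkene.

Which bonds break? C5-N1 breaks and N6-C3 breaks, so both bridgeheads lose their bond to nitrogen in this one step. The two nitrogen atoms N1 and N6 leave as dinitrogen, `N#N`, a molecule held by a triple bond.

What stays behind? The remaining molecule is `CC(C)(C)[C@H]1C[CH:3]=[N:8][CH:4]=[CH:5]1`, with a single six-membered ring of five carbon atoms and N8. In that ring C3-N8 rises to a double bond, N8-C4 drops to a single bond, and C5-C4 rises to a double bond. C3, C4 and C5 each keep their hydrogen. The tert-butyl group stays on its ring carbon, which is bonded to C5, and the methylene group stays bonded to C3.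

A bond's progress is the share made of its change in Wiberg bond order from end to end of the path; the energies, electronic, in the gas phase, at B3LYP-D3(BJ)/def2-SVP, count from the minimum at the reactant end of the path. The barrier comes to 9.3 kcal/mol, the reaction energy to -32.7 kcal/mol. At the saddle point C5-N1 measures 1.88 Å (bond order 0.54) and N6-C3 measures 1.81 Å (bond order 0.57).

The 376 steps of its class, computed alike, have a median of 39% for how far the two breaking bonds have come at the saddle point, and eight of ten lie between 36% and 42%; here it is 41% on the mean: this step lies at the upper edge of that span, within a point of its end. Halved at the median of their reaction energies, -35.3 kcal/mol, these steps show a median of 38% at the saddle points of the more downhill half and of 39% in the other half: within a point of each other: in this class the two halves do not part; this step is of the less downhill half. From class to class: of the 167 classes computed alike, the third whose median reaction energies are the most downhill (-107.9 kcal/mol to -35.0 kcal/mol) has its classes' saddle points at a median of 26%, the middle third 39%, the third at the uphill end (-7.8 kcal/mol to +38.4 kcal/mol) 51%; this step's class, at -35.3 kcal/mol, is of the first third; for related steps textbooks know this direction, the more downhill the earlier the saddle point, as the Hammond postulate. Within 3 points of the median of this step's class: there lie eight of ten or more of its steps, and so much a next step of the class has to allow for.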